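What would somebody think on seeing `[H]/[N:7]=[C:3](\C)[O:8][C:4](=C)C` beside `C=[C:4](C)[NH:7][C:3](C)=[O:8]`? The forecaster thought of a shift of one carbon from oxygen to nitrogen within a single molecule. In the reactant C4 is bonded to O8, and in the product it is bonded to N7. C4-O8 breaks and N7-C4 forms. N7 and O8 are both bonded to C3, so the reacting atoms close a ring of four atoms at the saddle point.

How high should the barrier be? The forecaster reasoned that a four-membered arrangement of this kind would be poorly matched in orbital terms. It thought that the pi system of the alkenyl group containing C4 would help only a little. The forecaster therefore expected a high barrier.

How long should the two partial bonds be? The forecaster argued that the two partial bonds in so tight a ring could not differ greatly. Both were expected to be stretched beyond the length of an ordinary single bond, with the forming bond expected to be the slightly longer of the two.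

Where should the transition state lie between the two sides? The forecaster judged the product to be the more stable side, since it reasoned that the carbon-oxygen double bond would be stronger than the carbon-nitrogen double bond it replaces. It thought that this should pull the transition state somewhat toward the reactant. Expecting nearly balanced partial bonds, the forecaster concluded that the transition state would be central.

What does the saddle point look like in the calculation? It shows C4-O8 at 1.86 Å and N7-C4 at 1.93 Å at the transition state.

What do the bond orders say about the ring? A word on their meaning: bond orders are Wiberg bond orders in the IAO basis and charges are IAO charges, at B3LYP-D3(BJ)/def2-SVP on the data set's geometries. The calculation gives C4-O8 with a bond order of 0.47 at the transition state and N7-C4 with a bond order of 0.46. On the share of its change that each has made: C4-O8 has made 53% of its change in bond order, and N7-C4 has made 42% of its change in bond order. For the pair, the two forming and breaking bonds have made 47% of their change in bond order on average. The two other bonds of the ring appear as N7-C3 with a bond order of 1.56 and C3-O8 with a bond order of 1.33.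

Where does the charge sit? The calculation gives a charge of 0.25 e on C4, beside a charge of -0.44 e on N7 and a charge of -0.44 e on O8.

What about the energies? On the convention, energies are given in electronic energy at B3LYP-D3/TZVP in the gas phase, unless something else is named, and a barrier is counted from the reactant as the data set optimised it on its own. The RGD1 data set gives the energies, at B3LYP-D3/TZVP; ours, on the set's geometries, are the bond orders and charges, at B3LYP-D3(BJ)/def2-SVP; the set assigned the saddle point to this reaction with a trained classifier, and it reports no path followed from it at a DFT level. The data set lists this step in the opposite direction: the side told here as the reactant is the one that it lists as the product, and the barrier told here is counted from the data set's own energies of the saddle point and of that side.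

How high is the barrier? The calculation gives a 44.3 kcal/mol barrier in electronic energy at B3LYP-D3/TZVP in the gas phase (above the reactant as the data set optimised it on its own).

How do the two sides compare? The calculation gives a reaction energy in electronic energy at B3LYP-D3/TZVP in the gas phase (between the molecules of the two sides, each as the data set optimised it on its own) that comes to -19.3 kcal/mol.

And the back reaction? For it the calculation gives a reverse barrier of 63.6 kcal/mol in electronic energy at B3LYP-D3/TZVP in the gas phase (above the product as the data set optimised it on its own).

What became of the forecast, item by item? On the barrier: the blind forecast of 42.0 kcal/mol for the barrier in electronic energy at B3LYP-D3/TZVP in the gas phase (above the reactant as the data set optimised it on its own) was 2.3 kcal/mol too low.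

On the breaking bond: the blind forecast of 1.85 Å for C4-O8 at the transition state was 0.01 Å too short, which counts as a hit.

On the forming bond: the forecast of 1.95 Å for N7-C4 was 0.02 Å too long, which counts as a hit.

On the position of the transition state: the blind forecast that the transition state would be central holds: the transition state is central.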